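A: Begin with what the forecaster could see: the two drawn structures, the list of bonds that change, the method and the medium. It saw no number of the calculation. The reactant is `CC(O)C(C)(C)C(N)=O`, the product `CC(N)(O)C(C)(C)C=O`.

B: With labels, please.

A: `CC(C)([C:3](N)=[O:4])[CH:8]([OH:7])[CH3:5]>>CC(C)([C:3](N)([OH:4])[CH3:5])[CH:8]=[O:7]`. The methyl carbon C5 sits on the carbinol carbon C8. The amide carbon C3 is joined to C8 through a quaternary carbon. C8-C5 breaks and C5-C3 forms. The hydroxyl hydrogen moves as well: O7-H7 breaks and O4-H7 forms. On the drawing C8-O7 rises to a double bond, and C3-O4 drops to a single bond.

B: What did the forecaster make of that?

A: The forecaster reasoned that a methyl group migrates poorly in a neutral, closed-shell molecule. It would have to bridge two carbons at once. The forecaster pictured long partial bonds on both sides of the migrating carbon. The forecaster argued that the lone pair of the amino group weakens the carbonyl as an electrophile, so that C3 should resist the incoming methyl. The forecaster thought the moving hydrogen could make up for only part of that cost. A very high barrier was therefore expected.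

B: And the place of the transition state on the path?

A: The forecaster judged the product to be the poorer side in energy. It reasoned that the amide would give up its delocalisation. The saddle point was therefore expected to lie toward the product. The forming carbon-carbon bond should then be somewhat shorter than the breaking one.

B: Now the calculation. What does the methyl group look like at the saddle point?

A: The reacting atoms form a ring of six atoms there. The bond being made is found as a C5-C3 distance of 2.27 Å at the transition state, on its way to a C5-C3 distance of 1.53 Å at the product end of the path. On this length: the blind forecast of 2.05 Å for C5-C3 at the transition state was 0.22 Å too short.

B: The bond being given up?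

A: It starts from a C8-C5 distance of 1.53 Å at the reactant end of the path, and the optimised saddle point has a C8-C5 distance of 2.25 Å at the transition state. The forecast of 2.15 Å for C8-C5 was 0.10 Å too short, which counts as a hit.

B: Where is the hydrogen meanwhile?

A: The same structure shows an O7-H7 distance of 1.56 Å and an O4-H7 distance of 1.03 Å.

B: Lengths of different kinds of bond are awkward to set side by side. Are there bond orders?

A: Yes; the bond orders are of Wiberg's kind, in the IAO basis and the charges are IAO charges, at B3LYP-D3(BJ)/def2-SVP. For the hydrogen, O7-H7 has covered 83% of the way to its product bond order at the transition state, and O4-H7 has covered 81% of the way to its product bond order. For the methyl group, C8-C5 has covered 66% of the way to its product bond order, while C5-C3 has covered 34% of the way to its product bond order.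

B: How do the four average out?

A: On average the four forming and breaking bonds stand at 66% of their change in bond order. As to where the saddle point lies: the blind forecast that the transition state would be late holds: the transition state is late.

B: Does the methyl carbon carry charge while it is between its two partners?

A: The analysis has C5 with a charge of -0.40 e at the reactant end of the path and C5 with a charge of -0.61 e at the transition state.

B: Then the energies. By what convention?

A: A word on that beforehand: unless something else is named, an energy here is an electronic energy at ωB97M-V/def2-TZVP on geometries from B3LYP-D3(BJ)/def2-SVP in the gas phase, and a barrier is counted from the minimum at the reactant end of the path. The two ends of the path are separated by a reaction energy in electronic energy between the minima at the two ends of the path at ωB97M-V/def2-TZVP//B3LYP-D3(BJ)/def2-SVP in the gas phase that comes to 17.3 kcal/mol.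

B: And how high is the climb?

A: One functional yields a barrier in electronic energy above the minimum at the reactant end of the path at M06-2X/def2-TZVP//B3LYP-D3(BJ)/def2-SVP in the gas phase that comes to 76.6 kcal/mol. The reference method arrives at a barrier in electronic energy above the minimum at the reactant end of the path at ωB97M-V/def2-TZVP//B3LYP-D3(BJ)/def2-SVP in the gas phase that comes to 75.9 kcal/mol. Set against that value, the blind forecast of 68.0 kcal/mol for the barrier in electronic energy above the minimum at the reactant end of the path at ωB97M-V/def2-TZVP//B3LYP-D3(BJ)/def2-SVP in the gas phase was 7.9 kcal/mol too low.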